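The step as drawn is `CO/[CH:8]=[CH:2]/COC/[CH:1]=[CH:9]/[C:6](Cl)=[CH2:5]>>CO[C@@H:8]1[CH2:5][C:6](Cl)=[CH:9][C@@H:1]2COC[C@H:2]21`. Start with the reacting carbons. C8 carries a methoxy group, and C5 is a methylene end. C6, next to it, carries a chlorine atom. C9 has a hydrogen and joins C6 to C1. C1 and C2 are linked through a chain of a methylene, an oxygen and a second methylene, so both halves of the reaction sit in one molecule.

The step drawn here, read from left to right, is an intramolecular Diels-Alder reaction.

Which bonds change? C5-C8 forms, and C1-C2 forms. In the drawing, C8-C2 drops to a single bond, C5-C6 drops to a single bond, C9-C1 drops to a single bond, and C6-C9 rises to a double bond. The drawn product holds two rings that share a bond: one of six carbon atoms, and one of five atoms with an oxygen among them. At the saddle point the ring fusion is trans.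

So the connections are settled by the drawing. Three things stay open. How high is the saddle point? From which structure is that height counted? And what becomes of the number when the same structures are treated at other levels?

Take the height. Unless the sentence names something else, read every energy as electronic energy at ωB97M-V/def2-TZVP on geometries from B3LYP-D3(BJ)/def2-SVP in the gas phase and every barrier as measured from the reactant at its lowest located minimum. The step then faces a barrier of 34.5 kcal/mol above the reactant at its lowest located minimum, in electronic energy at ωB97M-V/def2-TZVP//B3LYP-D3(BJ)/def2-SVP in the gas phase.

Is that the one possible starting point? The open chain has a minimum of its own at the reactant end of the path, the structure that the path leaves from. Counted from there, the same saddle point stands at a barrier of 32.3 kcal/mol above the minimum at the reactant end of the path, in electronic energy at ωB97M-V/def2-TZVP//B3LYP-D3(BJ)/def2-SVP in the gas phase.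

Now keep the structures and change the level. One set of structures, the saddle point and the minima on both sides as optimised at B3LYP-D3(BJ)/def2-SVP, gives a barrier in electronic energy above the reactant at its lowest located minimum in the gas phase of 29.0 kcal/mol at B3LYP-D3(BJ)/def2-SVP, 31.8 kcal/mol at B3LYP-D3(BJ)/def2-TZVP, 34.6 kcal/mol at M06-2X/def2-TZVP, 32.3 kcal/mol at ωB97X-D/def2-SVP and 34.5 kcal/mol at ωB97M-V/def2-TZVP.

How far does each of these lie from the level that produced the geometries? Three comparisons start from that level, and each keeps the same zero. Going from B3LYP-D3(BJ)/def2-SVP to B3LYP-D3(BJ)/def2-TZVP//B3LYP-D3(BJ)/def2-SVP, in electronic energy in the gas phase, raises the barrier, counted from the reactant at its lowest located minimum, by 2.8 kcal/mol. In the same way, going from B3LYP-D3(BJ)/def2-SVP to ωB97X-D/def2-SVP//B3LYP-D3(BJ)/def2-SVP, in electronic energy in the gas phase, raises the barrier, counted from the reactant at its lowest located minimum, by 3.3 kcal/mol. The third comparison reads across functionals and basis sets at once: going from B3LYP-D3(BJ)/def2-SVP to M06-2X/def2-TZVP//B3LYP-D3(BJ)/def2-SVP, in electronic energy in the gas phase, raises the barrier, counted from the reactant at its lowest located minimum, by 5.6 kcal/mol.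

Where does the step lead? The path ends with a -33.6 kcal/mol reaction energy between the minima at the two ends of the path, in electronic energy at ωB97M-V/def2-TZVP//B3LYP-D3(BJ)/def2-SVP in the gas phase. The same two minima show a -28.6 kcal/mol reaction energy between the minima at the two ends of the path, in electronic energy at B3LYP-D3(BJ)/def2-SVP in the gas phase.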